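Look at the two molecules as drawn before anything else. In `CC(=O)Oc1ccc([C:7]#[N+:8][S-:4])cc1` an aryl ring sits on C7, and that ring carries an acetoxy group on the carbon opposite C7. C7 is triple-bonded to N8, which bears a formal plus charge, and N8 is joined to S4, which bears a formal minus charge and has nothing else on it. The two ends of this chain, then, are a carbon with a ring and a bare sulfur. Now take `[CH:9]#[C:2]Cl`: a triple bond with chlorine on C2 and hydrogen on C9.

What can happen when these two meet? Both ends of the chain take up a new bond, and the triple bond offers two carbons, which gives you two ways to pair them. You can match C7 with C2 and S4 with C9, the substituted carbon at carbon path: `CC(=O)Oc1ccc([C:7]#[N+:8][S-:4])cc1.Cl[C:2]#[CH:9]>>CC(=O)Oc1ccc(-[c:7]2[n:8][s:4][cH:9][c:2]2Cl)cc1`. Or you can match C7 with C9 and S4 with C2, the substituted carbon at sulfur path: `CC(=O)Oc1ccc([C:7]#[N+:8][S-:4])cc1.Cl[C:2]#[CH:9]>>CC(=O)Oc1ccc(-[c:7]2[n:8][s:4][c:2](Cl)[cH:9]2)cc1`. Both products hold a five-membered ring. Where does the chlorine end up? In `CC(=O)Oc1ccc(-c2nscc2Cl)cc1` the ring carbon with chlorine stands next to the ring carbon with the aryl group; in `CC(=O)Oc1ccc(-c2cc(Cl)sn2)cc1` it stands next to sulfur.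

What would you bet on from these structures alone? The forecaster reasoned that sulfur would be the nucleophilic end of its molecule. It reasoned that C2, the carbon with the chlorine, would be the more electrophilic carbon of the triple bond. The sulfur should then seek C2, and C7 should take C9. The forecaster thought that the chlorine and the aryl ring would get in each other's way if C7-C2 formed. The forecaster judged that the two transition states would lie close. The forecaster expected that the path joining S4 to C2 would have the lower barrier.

Energies are given in electronic energy at ωB97M-V/def2-TZVP//B3LYP-D3(BJ)/def2-SVP in the gas phase, unless something else is named, and a barrier is counted from the separated molecules. The blind forecast that the substituted carbon at sulfur path would have the lower barrier does not hold: the barrier in electronic energy above the separated molecules at ωB97M-V/def2-TZVP//B3LYP-D3(BJ)/def2-SVP in the gas phase on the substituted carbon at sulfur path, 12.3 kcal/mol, and that on the substituted carbon at carbon path, 12.3 kcal/mol, are about the same.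

How far apart do the two barriers stand? The barrier in electronic energy above the separated molecules at ωB97M-V/def2-TZVP//B3LYP-D3(BJ)/def2-SVP in the gas phase of the substituted carbon at carbon path and that of the substituted carbon at sulfur path lie 0.0 kcal/mol apart, which counts as about the same. The substituted carbon at carbon path and the substituted carbon at sulfur path lie too close to name a winner.

Now turn to the transition states themselves. What do they look like? The bond orders are of Wiberg's kind, in the IAO basis and the charges are IAO charges, at B3LYP-D3(BJ)/def2-SVP. The transition state is early in both paths.

Begin with the substituted carbon at carbon path, where C7 meets C2 and S4 meets C9. C7-C2 stands at 17% of its change in bond order at the transition state of the substituted carbon at carbon path, and S4-C9 stands at 21% of its change in bond order. At the transition state of the substituted carbon at carbon path, S4-C9 and C7-C2 are about equally far along.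

On the substituted carbon at sulfur path the partners are swapped, with C7 meeting C9 and S4 meeting C2. C7-C9 stands at 18% of its change in bond order at the transition state of the substituted carbon at sulfur path, and S4-C2 stands at 18% of its change in bond order. C7-C9 and S4-C2 are about equally far along at the transition state of the substituted carbon at sulfur path.

What about charge? Start at the two ends of the chain: the two paths are about the same in the charge on C7 and the charge on S4, all at the transition state. Next come the two carbons of the triple bond, which trade partners between the paths. With C2 bonding to C7 and C9 bonding to S4, the calculation has -0.16 e on C2 at the transition state of the substituted carbon at carbon path and -0.22 e on C9. With C9 bonding to C7 and C2 bonding to S4, the optimised structure carries -0.27 e on C9 at the transition state of the substituted carbon at sulfur path and -0.10 e on C2.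

A second pair of barriers can stand beside the first: the barrier in electronic energy above the separated molecules at B3LYP-D3(BJ)/def2-SVP in the gas phase on the substituted carbon at sulfur path, 8.5 kcal/mol, and that on the substituted carbon at carbon path, 8.5 kcal/mol, are about the same.

And where do the two paths end? The reaction energy in electronic energy between the separate, relaxed molecules of the two sides at ωB97M-V/def2-TZVP//B3LYP-D3(BJ)/def2-SVP in the gas phase on the substituted carbon at sulfur path, -90.6 kcal/mol, and that on the substituted carbon at carbon path, -90.8 kcal/mol, are about the same.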